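The 4-methoxyphenyl member: `COc1ccc([C:11]2=[CH:7][C@@H:2]3[O:3][C:1](=O)[C@@:4]2(F)[CH:6]=[CH:8]3)cc1>>O=[C:1]=[O:3].COc1ccc(-[c:11]2[c:4](F)[cH:6][cH:8][cH:2][cH:7]2)cc1`

The hydrogen member: `O=[C:1]1[O:3][C@@H:2]2[CH:8]=[CH:6][C@@:4]1(F)[CH:11]=[CH:7]2>>O=[C:1]=[O:3].F[c:4]1[cH:6][cH:8][cH:2][cH:7][cH:11]1`

The two reactions shown share their class: either one, taken from left to right as drawn, is a retro-Diels-Alder loss of carbon dioxide from the bicyclic adduct of a 2-pyrone and an alkyne.

One swap separates the two structures: C11 carries a 4-methoxyphenyl group in the 4-methoxyphenyl member and a hydrogen atom in the hydrogen member. The left-hand side of each reaction is one bicyclic molecule. Its six-membered carbon ring runs C4, C6, C8, C2, C7, C11, with double bonds drawn at C6-C8 and C11-C7. A bridge of C1 and O3 links C4 to C2, C1 also bears a carbonyl oxygen, and C4 bears fluorine. The right-hand side of each reaction is two molecules: carbon dioxide, made up of C1, O3 and the carbonyl oxygen, and a benzene ring made up of the six ring carbons. That ring is fluorobenzene in the hydrogen member; in the 4-methoxyphenyl member it also has the 4-methoxyphenyl group on C11.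

Two bonds break, C4-C1 and C2-O3. Every bond on the right-hand side joins atoms already bonded on the left-hand side. O3-C1 rises to a double bond, and the six ring bonds, drawn single and double on the left-hand side, are benzene ring bonds on the right-hand side.

The changed group stands on C11 on both sides. C11 is bonded to C4, so the group sits next to an atom whose bond breaks, and C2 lies two ring bonds from C11 by way of C7.

Neither the level nor the medium changes: each number is a reaction energy at B3LYP-D3(BJ)/def2-SVP in the gas phase; which member has the lower, that is the more negative, reaction energy is said only for differences above 1.0 kcal/mol; one definition serves both members: right-hand side less left-hand side, taken between the separate, relaxed molecules of the two sides; reactants and products keep the structures optimised at B3LYP-D3(BJ)/def2-SVP, where their harmonic frequencies are computed as well; the conditions behind a free energy are an ideal gas at 1 atm for each molecule, and 298.15 K; both reactions split one molecule into two; the entropy gained with the new free motion enters only the free energy, with a minus sign.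

In electronic energy, -50.0 kcal/mol is computed as the reaction energy of the 4-methoxyphenyl member, -53.5 kcal/mol as that of the hydrogen member, so that the hydrogen member lies 3.5 kcal/mol lower.

The 4-methoxyphenyl member's reaction energy in free energy amounts to -63.3 kcal/mol, the hydrogen member's to -66.2 kcal/mol; the difference comes to 2.9 kcal/mol, and the lower value belongs to the hydrogen member.

The hydrogen member's reaction energy less the 4-methoxyphenyl member's equals the energy of an exchange on paper, in which the hydrogen member's reaction runs forwards and the 4-methoxyphenyl member's backwards.

The step from electronic energy to free energy changes the reaction energy of the 4-methoxyphenyl member by -13.3 kcal/mol and that of the hydrogen member by -12.7 kcal/mol; with its sign, the difference is -3.5 kcal/mol before and -2.9 kcal/mol after the change, 0.6 kcal/mol apart.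

Within the class (326 counted pairs from 245 reactions), a reaction energy shifts by 13.4 kcal/mol in the median, a difference by 0.4 kcal/mol (sizes only); eight in ten differences change by 0.8 kcal/mol at most; ranking is possible in electronic energy for 247 pairs: in free energy the ranking comes out the same in 213, opposite in none, too close to call in 34; that count includes this pair.

For a pair of the class that was not counted, estimate the difference in free energy by the one in electronic energy; eight times out of ten the two lie within 0.8 kcal/mol; in 213 of the 247 ranked pairs the lower member stays the same; single reaction energies are shifted at least twice as much, 13.4 kcal/mol against 0.4 kcal/mol in the median; the accuracy of the harmonic treatment is not what these counts test.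

This pair: a change of 0.6 kcal/mol in the difference, within the 0.8 kcal/mol that covers eight pairs in ten; in electronic energy as in free energy, the lower reaction energy belongs to the hydrogen member.

How often such an estimate holds was counted on some computed cases of the class; for further cases it may hold less often.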